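`CN(C)C(=O)[C@H:2]1[CH2:3][N:9](C)[C:7]1=O`

A dimethylamide group sits on C2 and a methyl group on N9 in the reaction as drawn: `CN(C)C(=O)[C@H:2]1[CH2:3][N:9](C)[C:7]1=O>>CN(C)C(=O)[CH:2]=[CH2:3].C[N:9]=[C:7]=O`. The step drawn here, read from left to right, is a [2+2] cycloreversion of a beta-lactam to an alkene and an isocyanate. The starting molecule has a four-membered ring of C2, C3, N9 and C7. C2 is a stereocentre: it bears one hydrogen and the carbonyl carbon of the dimethylamide group, and its ring neighbours are C3 and C7. C3 is a methylene carbon between C2 and N9. C7 is the ring carbonyl carbon, and it is joined to N9. N9 has three carbon neighbours: C3, C7 and its methyl carbon. Two ring bonds break, C2-C7 and C3-N9, and the ring opens into two molecules. C2-C3 rises to a double bond, with the dimethylamide group and one hydrogen on C2 and a methylene end at C3. N9-C7 rises to a double bond, and C7 is now the central carbon of methyl isocyanate, between N9 and its oxygen. Barriers from the reactant at its lowest located minimum, in electronic energy, in the gas phase, on geometries optimised at B3LYP-D3(BJ)/def2-SVP. From B3LYP/def2-SVP to B3LYP-D3(BJ)/def2-SVP this step's barrier goes from 56.9 kcal/mol to 56.5 kcal/mol: by -0.4 kcal/mol. Among the 43 steps of its class computed alike the median move is 0.0 kcal/mol; between -0.4 kcal/mol and +0.3 kcal/mol lie eight of ten: this step lies at the lower edge of that span. A small median move, 0.0 kcal/mol: the allowance is what to mind; for a next step of this class computed alike, add the class's median to its barrier at B3LYP/def2-SVP and allow 0.4 kcal/mol either way for the barrier at B3LYP-D3(BJ)/def2-SVP: eight of ten or more of the counted steps lay inside. Taken as it is, this step's barrier at B3LYP/def2-SVP misses the one at B3LYP-D3(BJ)/def2-SVP by 0.4 kcal/mol; with the median added the sum reads 56.9 kcal/mol and misses by 0.4 kcal/mol: within the allowance. This step belongs to the 43 steps counted.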